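`[H]/[N:1]=[CH:4]\C.O[C:2](O)=[O:5]`

Two bonds have to be made here: N1-C2 forms and C4-O5 forms. Nothing is broken outright, yet C4-N1 drops to a single bond and C2-O5 drops to a single bond. The partners are the imine `[H]/[N:1]=[CH:4]\C` and carbonic acid `[O:5]=[C:2](O)O`. As drawn, the imine nitrogen N1 ends up on the central carbon C2 of the acid, while the carbonyl oxygen O5 ends up on the imine carbon C4. The product `C[CH:4]1[NH:1][C:2](O)(O)[O:5]1` carries a four-membered ring of C4, O5, C2 and N1, with two hydroxyl groups on C2 and a methyl group on C4.

At the transition state the reacting atoms form a ring of four atoms. That saddle point and the minima on both sides were optimised at B3LYP-D3(BJ)/def2-SVP, and every other level here is a single point on those structures. Anyone reading a paper meets a barrier at one level, and a practical person wants to know what hangs on that choice. Which way does the number go at B3LYP/def2-SVP? How far does it go at ωB97M-V/def2-TZVP? And how high is the barrier at each of the three?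

What follows is electronic energy at B3LYP-D3(BJ)/def2-SVP in the gas phase wherever nothing else is named, with each barrier counted from the separated molecules. Take the level with the same basis set to begin with: in electronic energy in the gas phase, the change from B3LYP-D3(BJ)/def2-SVP to B3LYP/def2-SVP//B3LYP-D3(BJ)/def2-SVP raises the barrier, counted from the separated molecules, by 4.0 kcal/mol. For the remaining level, in electronic energy in the gas phase, the change from B3LYP-D3(BJ)/def2-SVP to ωB97M-V/def2-TZVP//B3LYP-D3(BJ)/def2-SVP moves the barrier, counted from the separated molecules, by 0.4 kcal/mol, which counts as about the same. Now the barriers themselves, for the step from the imine and carbonic acid to the ring: with the saddle point and the minima on both sides kept as optimised at B3LYP-D3(BJ)/def2-SVP, the barrier in electronic energy above the separated molecules in the gas phase comes to 44.7 kcal/mol at B3LYP-D3(BJ)/def2-SVP, 48.7 kcal/mol at B3LYP/def2-SVP and 45.1 kcal/mol at ωB97M-V/def2-TZVP.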